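The methoxy member: `O=[C:1]=[CH:2]Cl.CO[C:8](C)=[C:7]=O>>CO[C@@:8]1(C)[C:1](=O)[C@H:2](Cl)[C:7]1=O`. The isopropyl member: `O=[C:1]=[CH:2]Cl.CC(C)[C:8](C)=[C:7]=O>>CC(C)[C@@:8]1(C)[C:1](=O)[C@H:2](Cl)[C:7]1=O`. Taken from left to right as drawn, each of the two reactions is a [2+2] cycloaddition of two ketenes to a cyclobutane-1,3-dione.

Same in both members: the left-hand side holds two separate ketenes, and one of them is identical, the chloroketene with C1 as its carbonyl carbon and C2 as the carbon carrying chlorine and hydrogen. The other ketene has its carbonyl carbon at C7 and its substituted carbon at C8, and C8 carries a methyl group in both members. The right-hand side is a single molecule built on a four-membered ring. Its ring atoms run C1, C2, C7, C8 and back to C1, with carbonyl groups on C1 and C7. New on the right-hand side are two carbon-carbon bonds, C2-C7 and C1-C8. Gone are the double bonds of the two ketenes: C2-C1 drops to a single bond, and C8-C7 drops to a single bond. The one group that changes stands on C8: a methoxy group in the methoxy member, an isopropyl group in the isopropyl member. On the left-hand side it sits directly on an atom whose bonds change, at the substituted end of the ketene, and on the right-hand side it sits on that same atom, now a ring carbon bonded to C1 and C7.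

For both members the reaction energy is taken between the separate, relaxed molecules of the two sides, right-hand side less left-hand side; what is compared throughout is the reaction energy at B3LYP-D3(BJ)/def2-SVP in the gas phase; neither kind of energy has structures of its own: structures and harmonic frequencies are those of B3LYP-D3(BJ)/def2-SVP; two reaction energies within 1.0 kcal/mol of each other are too close to call; otherwise the more negative one is named as the lower; each free energy is that of ideal gases at 1 atm and 298.15 K; both reactions join two molecules into one; the entropy lost with the free motion of two molecules enters only the free energy, with a plus sign. In electronic energy, -39.0 kcal/mol is computed as the reaction energy of the methoxy member, -34.7 kcal/mol as that of the isopropyl member; the two differ by 4.3 kcal/mol, with the methoxy member the lower. The methoxy member has a reaction energy of -22.1 kcal/mol in free energy, the isopropyl member one of -18.0 kcal/mol; the difference comes to 4.1 kcal/mol, and the lower value belongs to the methoxy member. Subtracting the methoxy member's reaction energy from the isopropyl member's gives the energy of a formal exchange: the isopropyl member's reaction forwards, the methoxy member's backwards. Between electronic energy and free energy the shifts in reaction energy are +16.9 kcal/mol for the methoxy member, +16.7 kcal/mol for the isopropyl member; the difference reads +4.3 kcal/mol in electronic energy and +4.1 kcal/mol in free energy and so changes by 0.2 kcal/mol. The count for this class covers 31 pairs built from 32 reactions: a reaction energy shifts by 16.9 kcal/mol in the median, a difference by 0.5 kcal/mol (sizes only); eight in ten differences change by 0.8 kcal/mol at most; a lower member can be named in electronic energy in 25 pairs: in free energy the same member is lower in 24, the other in none, and the call is too close in 1; this pair is one of the pairs counted for the class. In the case of one more pair from this class, the difference in electronic energy is kept as the estimate in free energy, with 0.8 kcal/mol either way covering eight cases out of ten; the lower member stays the lower in 24 of 25 pairs that can be ranked; for a single reaction energy the median shift is 16.9 kcal/mol: at least twice a difference's 0.5 kcal/mol; the counts compare one setting with the other and give no verdict on the harmonic treatment. Carried over unchanged, this pair's difference would be off by 0.2 kcal/mol, within the 0.8 kcal/mol allowed; the methoxy member stays the lower member, in electronic energy and in free energy.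

How often such an estimate holds was counted on some computed cases of the class; for further cases it may hold less often.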